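`C[CH:9]=[N+:6]=[N-:2].C[C:5](C)=[CH:4]C1OCCO1`

The ring in which the bonds change holds five atoms, C9, N6, N2, C4 and C5, and it is closed in this step: `C[CH:9]=[N+:6]=[N-:2].C[C:5](C)=[CH:4]C1OCCO1>>C[C@H:9]1[N:6]=[N:2][C@H:4](C2OCCO2)[C:5]1(C)C`. As drawn, from left to right, this step is a 1,3-dipolar cycloaddition of a diazo compound to an alkene. C9 carries one methyl group, C5 carries two, and C4 carries the ring with two oxygen atoms. C9-C5 and N2-C4 are the two new bonds. C9-N6 drops to a single bond, and C5-C4 drops to a single bond.

This step passes through one saddle point. Which number is its barrier, in which kind of energy, and counted from where? Here the level is ωB97M-V/def2-TZVP//B3LYP-D3(BJ)/def2-SVP in the gas phase, energies are told in electronic energy and a barrier is measured from the separated molecules, save where something else is named. The saddle point stands at a 14.1 kcal/mol barrier at ωB97M-V/def2-TZVP//B3LYP-D3(BJ)/def2-SVP in the gas phase, in electronic energy, above the separated molecules.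

What becomes of that number as the bare electronic energy gives way to the other kinds? The first stop is a 15.7 kcal/mol barrier at ωB97M-V/def2-TZVP//B3LYP-D3(BJ)/def2-SVP in the gas phase, in electronic energy with zero-point energy, above the separated molecules. The second stop is a 14.8 kcal/mol barrier at ωB97M-V/def2-TZVP//B3LYP-D3(BJ)/def2-SVP in the gas phase, in enthalpy, above the separated molecules.

What, then, is meant by a free energy of activation? It is the height of the saddle point over the starting state that transition-state theory ties to the rate constant. The calculation places the step at a 30.0 kcal/mol barrier at ωB97M-V/def2-TZVP//B3LYP-D3(BJ)/def2-SVP in the gas phase, in free energy (harmonic, 1 atm), above the separated molecules. A different treatment of the low modes brings a 29.8 kcal/mol barrier at ωB97M-V/def2-TZVP//B3LYP-D3(BJ)/def2-SVP in the gas phase, in free energy (low modes after Grimme, 1 atm), above the separated molecules. A different standard state brings a 28.1 kcal/mol barrier at ωB97M-V/def2-TZVP//B3LYP-D3(BJ)/def2-SVP in the gas phase, in free energy (harmonic, 1 M), above the separated molecules. With both changes the step stands at a 27.9 kcal/mol barrier at ωB97M-V/def2-TZVP//B3LYP-D3(BJ)/def2-SVP in the gas phase, in free energy (low modes after Grimme, 1 M), above the separated molecules.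

From where is the barrier counted? Up to this point the zero has been the separated molecules. The complex of the two partners is a second zero, the minimum at the reactant end of the path. The saddle point stands at a 19.6 kcal/mol barrier at ωB97M-V/def2-TZVP//B3LYP-D3(BJ)/def2-SVP in the gas phase, in electronic energy, above the complex of the two partners. The free-energy counterpart is a 25.3 kcal/mol barrier at ωB97M-V/def2-TZVP//B3LYP-D3(BJ)/def2-SVP in the gas phase, in free energy (harmonic, 1 atm), above the complex of the two partners.

How far apart do the two zeros lie? Counted from the complex of the two partners the barrier in electronic energy at B3LYP-D3(BJ)/def2-SVP in the gas phase is 7.6 kcal/mol higher than counted from the separated molecules. One caution: in a basis of this size each partner borrows the other's basis functions once the two are close, which lowers the complex and the transition state by a few kcal/mol against the separated molecules (basis-set superposition).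

Where does the step lead? The path ends with a -27.7 kcal/mol reaction energy at B3LYP-D3(BJ)/def2-SVP in the gas phase, in electronic energy, between the minima at the two ends of the path. The same path shows a -36.3 kcal/mol reaction energy at ωB97M-V/def2-TZVP//B3LYP-D3(BJ)/def2-SVP in the gas phase, in electronic energy, between the minima at the two ends of the path.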